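`Fc1c(F)c(F)c([N:5]=[N+:3]=[N-:8])c(F)c1F.C[C:1](C)=[CH2:2]`

Straight off the drawing: the pentafluorophenyl ring sits on N5, two methyl groups sit on C1, and C2, right next to C1, carries two hydrogens and nothing else. Now the molecules one at a time. The first is pentafluorophenyl azide, `Fc1c(F)c(F)c([N:5]=[N+:3]=[N-:8])c(F)c1F`: a chain of three nitrogens, N5, N3, N8, with the aryl ring on N5 at one end and N8 bare at the other. As drawn, N3 has a formal plus charge and N8 a formal minus charge. Five fluorines fill every remaining position of the aryl ring, including the two positions flanking the ring carbon bonded to N5. The partner is isobutene, `C[C:1](C)=[CH2:2]`: four carbons, no ring, one double bond, running from C1 to C2. C1 is the end with the two methyl groups; C2 is the methylene end.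

The whole reaction, with labels: `Fc1c(F)c(F)c([N:5]=[N+:3]=[N-:8])c(F)c1F.C[C:1](C)=[CH2:2]>>C[C:1]1(C)[N:8]=[N:3][N:5](c2c(F)c(F)c(F)c(F)c2F)[CH2:2]1`. In the same step N5-C2 forms and N8-C1 forms, while C2-C1 drops to a single bond and N5-N3 drops to a single bond. Nothing leaves: every atom of both molecules ends up in the product.

That product is `C[C:1]1(C)[N:8]=[N:3][N:5](c2c(F)c(F)c(F)c(F)c2F)[CH2:2]1`, a triazoline with a ring of five atoms. Walking round it: C1, N8, N3, N5, C2, and back to C1, so three nitrogens in a row and two carbons. The ring's one drawn double bond lies between N8 and N3, and no atom carries a formal charge. The two methyl groups stay on C1, now a ring carbon with four single bonds, joined to N8 and C2. C2 is a ring methylene between C1 and N5, with its two hydrogens. The pentafluorophenyl ring stays on N5, which now has three single bonds, to N3, C2 and the aryl carbon. N3 carries no group at all.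

46 reactions that we have computed ourselves make up a card of this reaction's class: each, as drawn, a 1,3-dipolar cycloaddition of an azide to an alkene, each with a path that joins its two ends; all of them are computed here along the path that bonds the substituted carbon of the alkene to the terminal nitrogen of the azide, and pair an azide with a 1,1-disubstituted alkene. A barrier counts from the separated molecules; all energies are electronic, at ωB97M-V/def2-TZVP//B3LYP-D3(BJ)/def2-SVP in the gas phase. From 15.7 kcal/mol to 22.0 kcal/mol run the middle eight tenths of the card's barriers; the median of all is 19.2 kcal/mol. The card's test on itself: each member is left out in turn and given the median of the others; the mean absolute error is 2.5 kcal/mol, and 33% of the estimates lie within two kcal/mol. Left out in its turn, this reaction is given 19.2 kcal/mol. Calculated, the barrier is 19.2 kcal/mol. This barrier lies inside the span in which eight of ten of the card's barriers lie. The estimate came out exactly right, to the tenth; the card's mean error is 2.5 kcal/mol. At the saddle point, for N5-C2 the card's middle eight tenths run from 2.02 Å to 2.18 Å, the card's estimate is 2.12 Å, the calculated length 2.18 Å; for N8-C1 the card's middle eight tenths run from 2.14 Å to 2.28 Å, the card's estimate is 2.19 Å, the calculated length 2.13 Å. Judged by how far the bond changes have come, the transition state is early.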